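Read from the structures in `CC[C:5]#[N+:4][CH2-:6].COC[C:7]#[C:1]C>>CC[C:5]1=[N:4][CH2:6][C:7](COC)=[C:1]1C`, an ethyl group sits on C5, and N4 next to it carries the formal positive charge. C6 is a methylene end with the formal negative charge. On the alkyne, a methyl group sits on C1 and a methoxymethyl group on C7. As drawn, C5-C1 and C6-C7 form, and C1-C7 and N4-C5 each go from a triple bond on the left to a double bond on the right. The product holds a five-membered ring.

The step drawn here, read from left to right, is a 1,3-dipolar cycloaddition of a nitrile ylide to an alkyne.

The forecaster reasoned that the carbanionic end would be a high-lying electron donor and C5 an electrophilic centre, but probably mistook the polarity, since in a simple nitrile ylide the nitrile carbon is usually the more nucleophilic end. It reasoned that the frontier-orbital gap with even an unactivated alkyne should be small. Substitution at both alkyne carbons should work against that, since alkyl donation would raise the alkyne's pi orbitals and widen the dominant gap. The methoxymethyl group was expected to do little to activate. The forecaster concluded that the barrier would stand above that of the parent system. For the overall energy, two strong carbon-carbon sigma bonds should be gained at the cost of two pi bonds. The dipole's charge separation should also be quenched. The forecaster expected a strongly negative reaction energy.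

The barrier of one saddle point can be quoted as several numbers, all of them correct. Unless something else is named, barriers are counted from the separated molecules and given in electronic energy, in the gas phase, at ωB97M-V/def2-TZVP//B3LYP-D3(BJ)/def2-SVP. On this footing, the calculation finds a barrier that comes to 8.6 kcal/mol above the separated molecules, in electronic energy at ωB97M-V/def2-TZVP//B3LYP-D3(BJ)/def2-SVP in the gas phase. The blind forecast of 10.0 kcal/mol for the barrier in electronic energy above the separated molecules at ωB97M-V/def2-TZVP//B3LYP-D3(BJ)/def2-SVP in the gas phase came out 1.4 kcal/mol too high, which counts as a hit.

The geometries can stay as they are while the level changes. The barrier in electronic energy above the separated molecules in the gas phase, always with the saddle point and the minima on both sides as optimised at B3LYP-D3(BJ)/def2-SVP, comes to 6.0 kcal/mol at B3LYP-D3(BJ)/def2-SVP, 7.6 kcal/mol at B3LYP-D3(BJ)/def2-TZVP, 8.9 kcal/mol at ωB97X-D/6-311+G(d,p), 10.0 kcal/mol at ωB97X-D/def2-TZVP and 8.6 kcal/mol at ωB97M-V/def2-TZVP. Each shift can also be read against the level of the geometry itself. With B3LYP-D3(BJ)/def2-SVP as the reference, B3LYP-D3(BJ)/def2-TZVP//B3LYP-D3(BJ)/def2-SVP gives a barrier, counted from the separated molecules, that is 1.6 kcal/mol higher, in electronic energy in the gas phase. In the same way, with B3LYP-D3(BJ)/def2-SVP as the reference, ωB97X-D/6-311+G(d,p)//B3LYP-D3(BJ)/def2-SVP gives a barrier, counted from the separated molecules, that is 2.9 kcal/mol higher, in electronic energy in the gas phase. Likewise, with B3LYP-D3(BJ)/def2-SVP as the reference, ωB97X-D/def2-TZVP//B3LYP-D3(BJ)/def2-SVP gives a barrier, counted from the separated molecules, that is 4.0 kcal/mol higher, in electronic energy in the gas phase.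

Two solvents and two continuum models complete the comparison. Going from the gas phase to a conductor-like polarizable continuum model of acetonitrile at B3LYP-D3(BJ)/def2-SVP, in electronic energy, raises the barrier, counted from the separated molecules, by 1.3 kcal/mol. With the second model of that solvent, going from the gas phase to the SMD (solvation model based on density) continuum model of acetonitrile at B3LYP-D3(BJ)/def2-SVP, in electronic energy, raises the barrier, counted from the separated molecules, by 1.9 kcal/mol. For the other solvent, going from the gas phase to a conductor-like polarizable continuum model of toluene at B3LYP-D3(BJ)/def2-SVP, in electronic energy, moves the barrier, counted from the separated molecules, by 0.8 kcal/mol: the two values count as about the same. With its second model, going from the gas phase to the SMD (solvation model based on density) continuum model of toluene at B3LYP-D3(BJ)/def2-SVP, in electronic energy, raises the barrier, counted from the separated molecules, by 1.7 kcal/mol.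

The step leads to `CCC1=NCC(COC)=C1C`. The path ends with a -86.4 kcal/mol reaction energy between the minima at the two ends of the path, in electronic energy at B3LYP-D3(BJ)/def2-SVP in the gas phase. Its minima also give a -90.7 kcal/mol reaction energy between the minima at the two ends of the path, in electronic energy at ωB97M-V/def2-TZVP//B3LYP-D3(BJ)/def2-SVP in the gas phase. The separate species show a -95.6 kcal/mol reaction energy between the separate, relaxed molecules of the two sides, in electronic energy at ωB97M-V/def2-TZVP//B3LYP-D3(BJ)/def2-SVP in the gas phase. The blind forecast of -70.0 kcal/mol for the reaction energy in electronic energy between the separate, relaxed molecules of the two sides at ωB97M-V/def2-TZVP//B3LYP-D3(BJ)/def2-SVP in the gas phase came out 25.6 kcal/mol too high.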